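`O=C(O)[C@]1([NH+:9]=[CH2:4])C[CH-:3]1`

The bond to be made is C3-C4, and nothing is broken outright: C4-N9, drawn as a double bond in the reactant, drops to a single bond in the product. The whole change reads `O=C(O)[C@]1([NH+:9]=[CH2:4])C[CH-:3]1>>O=C(O)C12C[CH:3]1[CH2:4][NH:9]2`.

What do the drawn structures say about the reacting atoms? In `O=C(O)[C@]1([NH+:9]=[CH2:4])C[CH-:3]1` the carbon C3 carries a formal negative charge and belongs to a three-membered carbon ring. N9 carries a formal positive charge and is attached to the neighbouring ring carbon, the one that also bears the carboxylic acid group. C4 is the methylene end of the iminium group.

What does the new bond build? C3 and N9 are joined through that one quaternary carbon, so closing C3-C4 makes a four-membered ring of three carbons and one nitrogen, fused to the three-membered ring. In `O=C(O)C12CC1CN2` both formal charges are gone.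

From where is the climb counted, and where were the structures located? The convention is this: barriers are counted from the minimum at the reactant end of the path; unless something else is named they are given in electronic energy, in the gas phase, at B3LYP-D3(BJ)/def2-SVP.

How high is the barrier on the geometry's own footing? The optimised saddle point stands at a barrier of 11.3 kcal/mol in electronic energy above the minimum at the reactant end of the path at B3LYP-D3(BJ)/def2-SVP in the gas phase. On the far side of it, the step ends with a reaction energy in electronic energy between the minima at the two ends of the path at B3LYP-D3(BJ)/def2-SVP in the gas phase that comes to -40.1 kcal/mol.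

What does the same method give once its dispersion correction is left off? Here the single points yield a barrier of 11.4 kcal/mol in electronic energy above the minimum at the reactant end of the path at B3LYP/def2-SVP//B3LYP-D3(BJ)/def2-SVP in the gas phase. Set against the starting value, going from B3LYP-D3(BJ)/def2-SVP to B3LYP/def2-SVP//B3LYP-D3(BJ)/def2-SVP, in electronic energy in the gas phase, moves the barrier, counted from the minimum at the reactant end of the path, by 0.1 kcal/mol, which counts as about the same.

Which number comes with the next name on the list? The calculation finds a barrier of 13.0 kcal/mol in electronic energy above the minimum at the reactant end of the path at M06-2X/def2-TZVP//B3LYP-D3(BJ)/def2-SVP in the gas phase, along with a reaction energy in electronic energy between the minima at the two ends of the path at M06-2X/def2-TZVP//B3LYP-D3(BJ)/def2-SVP in the gas phase that comes to -44.0 kcal/mol. For the barrier, going from B3LYP-D3(BJ)/def2-SVP to M06-2X/def2-TZVP//B3LYP-D3(BJ)/def2-SVP, in electronic energy in the gas phase, raises the barrier, counted from the minimum at the reactant end of the path, by 1.7 kcal/mol.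

And the remaining level? It returns a barrier of 11.3 kcal/mol in electronic energy above the minimum at the reactant end of the path at ωB97M-V/def2-TZVP//B3LYP-D3(BJ)/def2-SVP in the gas phase, and for the step as a whole a reaction energy in electronic energy between the minima at the two ends of the path at ωB97M-V/def2-TZVP//B3LYP-D3(BJ)/def2-SVP in the gas phase that comes to -46.2 kcal/mol. As to the difference, going from B3LYP-D3(BJ)/def2-SVP to ωB97M-V/def2-TZVP//B3LYP-D3(BJ)/def2-SVP, in electronic energy in the gas phase, moves the barrier, counted from the minimum at the reactant end of the path, by 0.0 kcal/mol, which counts as about the same.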